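`C=[CH:8]CC(N)[C:3](N)=[O:5]`

Two carbon centres react here: an amide carbon and a vinyl carbon. The amide carbon, C3, is double-bonded to O5 and bears an amino group; its neighbour in the chain is a saturated carbon with a second amino group and one hydrogen. The vinyl carbon, C8, is the internal carbon of a terminal alkene: it bears H8, a double bond to a methylene end, and a single bond to the methylene group of the chain. The step as drawn is `C=[CH:8]CC(N)[C:3](N)=[O:5]>>C=[C:8]1CC(N)[C:3]1(N)[OH:5]`. Its class: steps of two public data sets, computed anew, in which bonds between the same elements form, break and change their order in the same pattern.

The reactant is a neutral open chain of five carbon atoms, with the amide carbon at one end and the methylene end of the alkene at the other. Two carbon atoms stand between C3 and C8: the one with the amino group and the methylene group of the chain. In this single step, C3-C8 forms and links the two centres across that stretch. C8-H8 breaks and O5-H8 forms, so H8 passes from the vinyl carbon to the amide oxygen. C3-O5 drops to a single bond. At the saddle point, C3, O5, H8 and C8 make up a ring of four atoms. The double bond from C8 to the methylene end and both amino groups stand unchanged in the two drawings.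

The product, also neutral, is a methylenecyclobutane, and its new ring holds four carbon atoms. C3 now bears an amino group and a hydroxyl group beside its two ring bonds, and C8 is a ring carbon carrying the exocyclic double bond. Electronic energies in the gas phase, barriers from the minimum at the reactant end of the path; both levels on geometries from B3LYP-D3(BJ)/def2-SVP. This step's barrier reads 83.8 kcal/mol at M06-2X/def2-TZVP and 82.3 kcal/mol at ωB97M-V/def2-TZVP, a move by -1.5 kcal/mol. Its class, 95 steps computed alike, has a median of -0.4 kcal/mol for that change, with eight of ten from -1.8 kcal/mol to +0.6 kcal/mol: this step lies inside that span. A small median move, -0.4 kcal/mol: what counts on a next step of this class computed alike is the allowance, 1.4 kcal/mol around the barrier at M06-2X/def2-TZVP with the median added: it held in eight of ten or more of these steps. On this step itself 83.8 kcal/mol with the median added gives 83.4 kcal/mol, 1.1 kcal/mol from the 82.3 kcal/mol at ωB97M-V/def2-TZVP: within that allowance; taken as it is, the barrier at M06-2X/def2-TZVP misses that at ωB97M-V/def2-TZVP by 1.5 kcal/mol; this step is one of the 95 steps counted.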